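Which bonds change in the step `CC(C)OC[C:1]#[CH:7].C1CO[BH:9]O1>>CC(C)OC/[CH:1]=[CH:7]/[B:9]1OCCO1`, and how high is its barrier? The step drawn here, read from left to right, is a hydroboration of an alkyne by a free monomeric borane, boron and hydrogen adding to one side over four centres. C7 is the terminal carbon of the alkyne `[CH:7]#[C:1]COC(C)C` and carries one hydrogen. C1 is its inner carbon, and it carries a methylene group whose carbon is bonded to the oxygen of an isopropoxy group. The borane `[BH:9]1OCCO1` has B9 in a five-membered ring, where B9 is bonded to two oxygen atoms, and these are linked through a two-carbon bridge. The hydrogen H9 is the only atom on B9 outside that ring. In the step, B9-H9 breaks and C7-C1 drops to a double bond. The product `CC(C)OC/[CH:1]=[CH:7]/[B:9]1OCCO1` has two new bonds, C7-B9 and C1-H9. C7 now bears the boron ring and its own hydrogen; C1 now bears the former H9 and the methylene group. Across the double bond, the boron ring and the methylene group stand trans, as drawn. Geometries from B3LYP-D3(BJ)/def2-SVP; on them electronic energies in the gas phase, barriers from the separated molecules. Between B3LYP/def2-SVP and B3LYP-D3(BJ)/def2-SVP this step's barrier moves by -6.2 kcal/mol: from 35.2 kcal/mol to 29.0 kcal/mol. The median move among 126 steps of its class computed alike is -6.3 kcal/mol; between -8.4 kcal/mol and -5.3 kcal/mol fall eight of ten moves: this step lies inside that span. For a next step computed alike, put the B3LYP-D3(BJ)/def2-SVP barrier at the B3LYP/def2-SVP barrier plus the class's median, allowance 2.1 kcal/mol: among the steps counted the allowance covered eight of ten or more. Left as it stands, this step's 35.2 kcal/mol at B3LYP/def2-SVP lies 6.2 kcal/mol from its barrier at B3LYP-D3(BJ)/def2-SVP; the median puts the sum at 28.9 kcal/mol, a distance of 0.1 kcal/mol: within the allowance. This step is not among the 126 steps counted.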